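`[CH:8]#[N+:5][S-:1].C[C:6](c1cccnc1)=[CH2:3]>>C[C@:6]1(c2cccnc2)[CH:8]=[N:5][S:1][CH2:3]1`

`FC(F)[C:8]#[N+:5][S-:1].C[C:6](c1cccnc1)=[CH2:3]>>C[C@@:6]1(c2cccnc2)[C:8](C(F)F)=[N:5][S:1][CH2:3]1`

Read from left to right, both reactions drawn here are of one class: each is a 1,3-dipolar cycloaddition of a nitrile sulfide to an alkene.

The alkene partner is the same in both reactions, and it reacts at the same atoms. It is a pyridine ring with an alkene unit on a ring carbon one atom removed from the ring nitrogen. C6 is the inner alkene carbon and holds the pyridine ring and a methyl group, while C3 is the bare methylene end. The other partner is the nitrile sulfide, an open chain with C8 triple-bonded to N5 and N5 bonded to S1. It carries a formal positive charge on N5 and a formal negative charge on S1.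

In both the hydrogen member and the difluoromethyl member, two bonds form: C8-C6 joins the end carbon of the chain to the inner alkene carbon, and S1-C3 joins the sulfur to the methylene end. C6-C3 drops to a single bond, and C8-N5, triple in the nitrile sulfide, is drawn double in the product. No atom is lost from either partner.

The one change sits on C8. The hydrogen member has a hydrogen atom there, and the difluoromethyl member has a difluoromethyl group, a carbon bearing two fluorines and one hydrogen. That group stands directly on an atom that takes on a new bond.

Each product is a five-membered ring running C6, C8, N5, S1, C3 and back to C6. C6 ends up bonded to the methyl group, the pyridine ring, C8 and C3.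

No structure is optimised anew for either level: the geometries are those of B3LYP-D3(BJ)/def2-SVP; the zero of both barriers is the separated molecules; at 1.0 kcal/mol or less a gap counts as too close to call; the kind of energy and the medium stay the same throughout: electronic energy, in the gas phase.

At M06-2X/def2-TZVP the barrier is 10.0 kcal/mol for the hydrogen member and 7.7 kcal/mol for the difluoromethyl member; the difluoromethyl member's is the lower by 2.3 kcal/mol.

The barriers at ωB97M-V/def2-TZVP are 8.8 kcal/mol for the hydrogen member and 5.9 kcal/mol for the difluoromethyl member, a gap of 2.9 kcal/mol with the difluoromethyl member as the lower.

With the change of level the hydrogen member's barrier moves by -1.2 kcal/mol and the difluoromethyl member's by -1.8 kcal/mol; the difluoromethyl member's barrier less the hydrogen member's makes a gap of -2.3 kcal/mol before the change and of -2.9 kcal/mol after, a move of 0.6 kcal/mol.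

Among 1,039 counted pairs that 586 reactions of the class form, the sizes of the moves have these medians: 1.3 kcal/mol for a barrier, 0.3 kcal/mol for a gap; for eight of ten gaps the move is 0.5 kcal/mol or less; the order that is called at M06-2X/def2-TZVP, in 696 pairs, stands at ωB97M-V/def2-TZVP in 641, is turned round in none and is too close to call in 55; this pair is one of those counted.

For a further pair of this class, the gap at M06-2X/def2-TZVP carries over to ωB97M-V/def2-TZVP as it is, within 0.5 kcal/mol in eight cases of ten; a single barrier is another matter: its median move, 1.3 kcal/mol, is at least twice the gap's, 0.3 kcal/mol; what is counted is what the change of level does to a pair's gap, not the error of either level.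

The gap of this pair moves by 0.6 kcal/mol, which lies beyond the 0.5 kcal/mol that covers eight cases of ten; the order of the two holds, with the difluoromethyl member the lower at M06-2X/def2-TZVP as at ωB97M-V/def2-TZVP.

How often such an estimate holds was counted on some computed cases of the class; for further cases it may hold less often.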